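`CCC[C:3]#[N+:5][S-:2].c1cc([CH:1]=[CH2:7])cs1>>CCC[C:3]1=[N:5][S:2][C@H:1](c2ccsc2)[CH2:7]1`

`CCC[C:3]#[N+:5][S-:2].C1CC1[CH:1]=[CH2:7]>>CCC[C:3]1=[N:5][S:2][C@@H:1](C2CC2)[CH2:7]1`

Read from left to right, both reactions drawn here are of one class: each is a 1,3-dipolar cycloaddition of a nitrile sulfide to an alkene.

Same in both: the nitrile sulfide, with a straight propyl chain on C3, C3 triple-bonded to N5, and N5 joined to S2, drawn with a plus charge on N5 and a minus charge on S2. Also the same: a terminal alkene, with C7 as the bare methylene end and C1 carrying one hydrogen and the group. Bond changes for both: two bonds form, C3-C7 and S2-C1. C7-C1 drops to a single bond, and C3-N5 is drawn as a double bond in the product. Nothing breaks outright.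

The one change is the group on C1, an atom that gains a bond. In the 3-thienyl member it is a five-membered thiophene ring with its own sulfur, attached to C1 through the ring carbon one atom away from that sulfur. In the cyclopropyl member it is a three-membered all-carbon ring. Each product is a neutral five-membered ring of C3, N5, S2, C1 and C7, with the propyl chain on C3 and the group on C1, which is now a stereocentre.

A barrier means, for both members, the height above the separated molecules; a gap is called only where it is larger than 1.0 kcal/mol; both levels are asked on one set of geometries, optimised at B3LYP-D3(BJ)/def2-SVP; the numbers compared are electronic energies in the gas phase.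

The 3-thienyl member comes to a barrier of 3.4 kcal/mol at B3LYP-D3(BJ)/def2-SVP, the cyclopropyl member to one of 4.2 kcal/mol; the gap, 0.8 kcal/mol, is too close to call.

The 3-thienyl member's barrier stands at 5.8 kcal/mol and the cyclopropyl member's at 7.0 kcal/mol at B3LYP-D3(BJ)/def2-TZVP; the gap is 1.2 kcal/mol, and the lower barrier is the 3-thienyl member's.

With the change of level the 3-thienyl member's barrier moves by +2.4 kcal/mol and the cyclopropyl member's by +2.8 kcal/mol; taken as the cyclopropyl member's barrier less the 3-thienyl member's, the gap is +0.8 kcal/mol at B3LYP-D3(BJ)/def2-SVP and +1.2 kcal/mol at B3LYP-D3(BJ)/def2-TZVP, a move of 0.4 kcal/mol.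

With 522 pairs of 364 reactions of this class counted, the same change of level moves a barrier by 2.7 kcal/mol in the median and a pair's gap by 0.4 kcal/mol, sizes without sign; eight of ten gaps move by 0.8 kcal/mol or less; where the gap is called at B3LYP-D3(BJ)/def2-SVP, in 284 pairs, the order holds at B3LYP-D3(BJ)/def2-TZVP in 254, turns in none and is too close to call in 30; this pair is among those counted.

If a further pair of this class is in question, take the gap at B3LYP-D3(BJ)/def2-SVP as the estimate of the gap at B3LYP-D3(BJ)/def2-TZVP, usually to within 0.8 kcal/mol; a barrier by itself moves by 2.7 kcal/mol in the median, at least twice as far as a gap (0.4 kcal/mol); none of these numbers says how accurate either level is.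

With 0.4 kcal/mol, the move of this pair's gap lies within the 0.8 kcal/mol that eight of ten keep; and an order that cannot be called at B3LYP-D3(BJ)/def2-SVP is called at B3LYP-D3(BJ)/def2-TZVP: the lower barrier is the 3-thienyl member's.

How often such an estimate holds was counted on some computed cases of the class; for further cases it may hold less often.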